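What has to happen to the bonds in `C[N+:9](C)([CH2:5][C:7](C1CCC1)=[CH2:8])[O-:3]>>C[N:9](C)[O:3][CH2:8][C:7](C1CCC1)=[CH2:5]`, and how high is the barrier of this step?

The bond to be made is C8-O3, and the bond to be broken is C5-N9. As drawn, from left to right, this step is a [2,3]-Meisenheimer rearrangement of an allylic amine oxide.

The reactant, `[CH2:8]=[C:7]([CH2:5][N+:9](C)(C)[O-:3])C1CCC1`, is a tertiary amine oxide. N9 carries two methyl groups and the methylene C5, and it bears the formal positive charge. O3 is bonded to N9 alone and bears the formal negative charge. C5 is joined to C7, and C7 carries a double bond to the terminal methylene C8. The third substituent on C7 is a cyclobutyl group. O3 and C8 stand at the two ends of the chain O3, N9, C5, C7, C8. Inside that chain, C7-C5 rises to a double bond and C8-C7 drops to a single bond.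

In the product, `[CH2:5]=[C:7]([CH2:8][O:3][N:9](C)C)C1CCC1`, O3 bears C8 as well as N9, and both formal charges are gone. N9 is a neutral nitrogen, and C5 is now the terminal methylene of the alkene.

The two barriers are taken from the reactant at its lowest located minimum; one level serves throughout, B3LYP-D3(BJ)/def2-SVP in the gas phase, for geometries and harmonic frequencies too; in this class one molecule passes through the saddle point. A barrier with zero-point energy is the electronic barrier plus the change in the energy that vibrations retain at absolute zero. This step's barrier: 14.7 kcal/mol in electronic energy, 12.9 kcal/mol with zero-point energy; the correction is -1.8 kcal/mol. Over 91 counted steps of the class: a median correction of -1.5 kcal/mol, -1.9 kcal/mol to -0.9 kcal/mol for four in five; this step's correction lies inside that range. To estimate a further step of this class, take 1.5 kcal/mol off its electronic barrier and expect to be within 0.6 kcal/mol, as for at least four in five counted steps. On this step the rule predicts 13.2 kcal/mol, the calculation finds 12.9 kcal/mol, 0.3 kcal/mol away, inside the margin. B3LYP-D3(BJ)/def2-SVP puts this step's electronic barrier too low: on the same geometries ωB97M-V/def2-TZVP gives 25.2 kcal/mol.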